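The trifluoromethyl member: `C[c:4]1[cH:1][cH:3]c(=O)o[cH:6]1.FC(F)(F)[C:9]#[CH:8]>>C[C:4]1=[CH:1][C@@H:3]2C(=O)O[C@H:6]1[CH:8]=[C:9]2C(F)(F)F`. The tert-butyl member: `C[c:4]1[cH:1][cH:3]c(=O)o[cH:6]1.CC(C)(C)[C:9]#[CH:8]>>CC(C)(C)[C:9]1=[CH:8][C@H:6]2OC(=O)[C@@H:3]1[CH:1]=[C:4]2C`. The two reactions shown share their class: either one, taken from left to right as drawn, is a Diels-Alder reaction of a 2-pyrone with an alkyne.

The single change between the two structures is the group on C9: a trifluoromethyl group in the trifluoromethyl member, a tert-butyl group in the tert-butyl member. On the left-hand side of each reaction stand two separate molecules: the pyrone, with a methyl group on C4, and a terminal alkyne, with a hydrogen on C8 and the varied group on C9. On the right-hand side stands one bicyclic molecule, in which the bridgeheads C3 and C6 are linked through C1 and C4, through C8 and C9, and through the ester group. The right-hand side has two bonds that the left-hand side lacks, C3-C9 and C6-C8, and both join atoms of the two former molecules. No link between two atoms is gone. C9-C8, a triple bond on the left, drops to a double bond; C3-C1 and C4-C6 each drop to a single bond; C1-C4 rises to a double bond. The varied group sits on C9 on both sides, directly on an atom whose bonds change. On the left C9 is an alkyne carbon; on the right it is an alkene carbon bonded to C3 and C8. C6 lies further off from the group.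

The four reaction energies are electronic energies, computed for the gas phase; the structures of reactants and products were optimised once, at B3LYP-D3(BJ)/def2-SVP, and both levels use them; two reaction energies within 1.0 kcal/mol of each other are too close to call; otherwise the more negative one is named as the lower; both reaction energies are defined alike: the difference between the separate, relaxed molecules of the two sides, with the left-hand side subtracted. Taken at B3LYP-D3(BJ)/def2-SVP, the reaction energy is -45.9 kcal/mol in the trifluoromethyl member's case and -39.4 kcal/mol in the tert-butyl member's; the trifluoromethyl member's reaction energy is the lower of the two, by 6.5 kcal/mol. At ωB97M-V/def2-TZVP, -47.7 kcal/mol is computed as the reaction energy of the trifluoromethyl member, -41.5 kcal/mol as that of the tert-butyl member; the difference comes to 6.2 kcal/mol, and the lower value belongs to the trifluoromethyl member. The difference, the tert-butyl member's reaction energy less the trifluoromethyl member's, is itself a reaction energy: that of a formal exchange, the tert-butyl member's reaction run forwards and the trifluoromethyl member's run backwards. Putting ωB97M-V/def2-TZVP in place of B3LYP-D3(BJ)/def2-SVP shifts the trifluoromethyl member's reaction energy by -1.8 kcal/mol and the tert-butyl member's by -2.1 kcal/mol; the difference between the two changes by 0.3 kcal/mol, from +6.5 kcal/mol to +6.2 kcal/mol. In this class, where 533 pairs of 315 reactions are counted, by size, reaction energies shift by 1.9 kcal/mol in the median and differences change by 0.4 kcal/mol; eight in ten differences change by no more than 0.9 kcal/mol; a lower member can be named at B3LYP-D3(BJ)/def2-SVP in 414 pairs: at ωB97M-V/def2-TZVP the same member is lower in 391, the other in none, and the call is too close in 23; this pair is part of that count. Given a further pair from this class, carry the difference at B3LYP-D3(BJ)/def2-SVP over unchanged; eight times out of ten the difference at ωB97M-V/def2-TZVP lies within 0.9 kcal/mol of that; the ranking is kept in 391 of 414 ranked pairs; single reaction energies are shifted at least twice as much, 1.9 kcal/mol against 0.4 kcal/mol in the median; what is measured is the change of level, not the error of either level. In this pair the difference changes by 0.3 kcal/mol, within the rule's 0.9 kcal/mol; the trifluoromethyl member stays the lower member, at B3LYP-D3(BJ)/def2-SVP and at ωB97M-V/def2-TZVP.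

How often such an estimate holds was counted on some computed cases of the class; for further cases it may hold less often.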